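Let us start with the two partners, class. Here is the reaction as drawn: `[BH3-:9][NH3+:8].COC[C:7](c1ccc(F)cc1)=[O:5]>>[BH2:9][NH2:8].COC[C@@H:7](c1ccc(F)cc1)[OH:5]`. On the left you have ammonia borane, with N8 carrying three hydrogens and a formal plus charge, and B9 carrying three hydrogens and a formal minus charge. H8 is one of the hydrogens on N8, and H9 is one of those on B9. Beside it stands the ketone. What sits on its carbonyl carbon C7? Two groups: a para-fluorophenyl ring, joined directly, and a methoxymethyl group, whose methylene links C7 to the ether oxygen. O5 carries nothing but its double bond to C7.

Now read across the arrow. What has become of H8? It has left N8 and is bonded to O5. And H9? It has left B9 and is bonded to C7. Count the changes as you go: H8-N8 and B9-H9 break, H8-O5 and H9-C7 form. C7-O5 drops to a single bond, and O5 is now the oxygen of a hydroxyl group.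

What does C7 look like on the right? It bears four different groups: the ring, the methoxymethyl group, H9 and the hydroxyl group. You are looking at a stereocentre, drawn with one definite configuration. On the other side, the boron partner has given up one hydrogen from each of its two heavy atoms. N8 and B9 each keep two hydrogens, and the formal charges are gone.

Look also at where the two hydrogens travel. H8 and H9 start on neighbouring atoms, and they end on neighbouring atoms. The ring, its fluorine and the methoxymethyl group keep all their bonds from left to right.

How high, then, is the saddle point of this step?

Energies are electronic, at B3LYP-D3(BJ)/def2-SVP; the barrier is counted from the complex of the two partners; each number in a solvent rests on single points at the gas-phase geometries and is set against the gas phase; 0.5 kcal/mol or less counts as about the same. The calculation gives this step a barrier of 13.7 kcal/mol in the gas phase. For acetonitrile, the conductor-like model raises the barrier by 2.2 kcal/mol; SMD raises it by 3.6 kcal/mol. For toluene, the conductor-like model raises the barrier by 1.3 kcal/mol; SMD raises it by 2.0 kcal/mol. Of the two solvents in the conductor-like model, acetonitrile gives the higher barrier, by 0.9 kcal/mol. The charges are IAO charges. The named atoms are H8 on N8 and H9 on B9 of the borane partner, with C7 and O5 of the carbonyl group: H8-N8 breaks, B9-H9 breaks, H8-O5 forms, H9-C7 forms and C7-O5 drops to a single bond. Signs aside, the named atoms bear about as much charge at the transition state as at the reactant end of the path. Of every 100 steps computed alike whose named atoms bear about as much charge, signs aside, at the transition state, acetonitrile in the conductor-like model lowers the barrier in 46, leaves it about the same in 36 and raises it in 18: this step is one of the 18 with the higher barrier; in SMD acetonitrile raises this step's barrier.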